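`COC(=O)Oc1ccc[c:7]([O:1]/[C:4](C)=[N:5]/C)c1`

C7-N5 is the bond to form and C7-O1 is the bond to break, in this step: `COC(=O)Oc1ccc[c:7]([O:1]/[C:4](C)=[N:5]/C)c1>>COC(=O)Oc1ccc[c:7]([N:5](C)[C:4](C)=[O:1])c1`. The step drawn here, read from left to right, is a Chapman rearrangement.

The reactant is a neutral aryl imidate. Its benzene ring, six carbons, carries two substituents in a meta relationship, with one ring carbon between them. One is the methyl carbonate group, attached to the ring through an oxygen; none of its bonds changes. The other substituent begins at C7, the labelled ring carbon, which has two ring neighbours, both bearing hydrogen, and is bonded to O1. O1 is bonded to C4. C4 bears a methyl group and is double-bonded to N5, and N5 bears a methyl group of its own. The reacting chain is therefore C7, O1, C4, N5: a ring carbon, an oxygen, a carbon and a nitrogen, with C7 and N5 at its two ends and O1 and C4 between them.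

Four bonds change. C7-N5 forms, a new bond between the two ends of that chain. C7-O1 breaks. O1-C4 rises to a double bond. C4-N5 drops to a single bond. No atom is gained or lost, so reactant and product are isomers, and neither carries a formal charge.

What is new in the product is a tertiary amide: N5 now bears the aryl ring through C7, along with its methyl group and C4, and C4 is a carbonyl carbon with O1 as its oxygen and its methyl group still attached.

In this class one molecule passes through the saddle point; level, geometries and harmonic frequencies: B3LYP-D3(BJ)/def2-SVP, gas phase; both barriers count from the reactant at its lowest located minimum. Added here is the change in zero-point energy, the energy that a molecule's vibrations keep even at absolute zero. In electronic energy 39.5 kcal/mol, with zero-point energy 38.0 kcal/mol: this reaction's correction comes to -1.5 kcal/mol. 127 reactions of the class are counted: their median correction is -1.7 kcal/mol, and four of five run from -1.9 kcal/mol to -1.4 kcal/mol. For a further reaction of the class: its electronic barrier less 1.7 kcal/mol, margin 0.3 kcal/mol: enough in at least four of five counted reactions. What the median correction gives here, 37.8 kcal/mol, misses the computed 38.0 kcal/mol by 0.2 kcal/mol: inside the margin.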